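Two bonds have to be made in `FC(F)(F)c1cccc([N:3]=[N+:5]=[N-:7])c1.[CH2:1]=[CH2:9]>>FC(F)(F)c1cccc([N:3]2[N:5]=[N:7][CH2:9][CH2:1]2)c1`: N3-C1 and N7-C9. Neither end of the drawing shows a bond broken outright. C1-C9 drops to a single bond, and N3-N5 drops to a single bond. The two terminal nitrogens of the azide, N3 and N7, each take one carbon of ethene, and the product carries a ring of five atoms: N3, N5, N7, C9 and C1. N3 keeps the benzene ring with its trifluoromethyl group.

The step drawn here, read from left to right, is a 1,3-dipolar cycloaddition of an azide to an alkene.

Once the saddle point of this step is located, how high is its barrier? And how many numbers can carry that name for one and the same structure?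

What follows is electronic energy at ωB97M-V/def2-TZVP on geometries from B3LYP-D3(BJ)/def2-SVP in the gas phase, with each barrier counted from the separated molecules, wherever nothing else is named. Counted so, the step has a barrier of 18.9 kcal/mol at ωB97M-V/def2-TZVP//B3LYP-D3(BJ)/def2-SVP in the gas phase, in electronic energy, above the separated molecules. Zero-point energy is the next term, and with it the step shows a barrier of 20.5 kcal/mol at ωB97M-V/def2-TZVP//B3LYP-D3(BJ)/def2-SVP in the gas phase, in electronic energy with zero-point energy, above the separated molecules. As a shift, the barrier, counted from the separated molecules, rises by 1.6 kcal/mol when electronic energy with zero-point energy takes the place of electronic energy at B3LYP-D3(BJ)/def2-SVP in the gas phase. Enthalpy comes next, with a barrier of 19.7 kcal/mol at ωB97M-V/def2-TZVP//B3LYP-D3(BJ)/def2-SVP in the gas phase, in enthalpy, above the separated molecules. For the same change of kind, the barrier, counted from the separated molecules, moves by 0.8 kcal/mol when enthalpy takes the place of electronic energy at B3LYP-D3(BJ)/def2-SVP in the gas phase: the two values count as about the same.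

Free energy is the next kind, and the step then carries a barrier of 31.0 kcal/mol at ωB97M-V/def2-TZVP//B3LYP-D3(BJ)/def2-SVP in the gas phase, in free energy (harmonic, 1 atm), above the separated molecules. In shift form, the barrier, counted from the separated molecules, rises by 12.1 kcal/mol when free energy (harmonic, 1 atm) takes the place of electronic energy at B3LYP-D3(BJ)/def2-SVP in the gas phase. The treatment of the low modes is the next choice, which leaves the step with a barrier of 31.7 kcal/mol at ωB97M-V/def2-TZVP//B3LYP-D3(BJ)/def2-SVP in the gas phase, in free energy (low modes after Grimme, 1 atm), above the separated molecules. In shift form again, the barrier, counted from the separated molecules, rises by 12.8 kcal/mol when free energy (low modes after Grimme, 1 atm) takes the place of electronic energy at B3LYP-D3(BJ)/def2-SVP in the gas phase.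

For a free energy of dissolved species, the standard state is the reference concentration at which each species is counted, in place of a reference gas pressure. Changing to that concentration scale, the step stands at a barrier of 29.1 kcal/mol at ωB97M-V/def2-TZVP//B3LYP-D3(BJ)/def2-SVP in the gas phase, in free energy (harmonic, 1 M), above the separated molecules. As a shift, the barrier, counted from the separated molecules, rises by 10.2 kcal/mol when free energy (harmonic, 1 M) takes the place of electronic energy at B3LYP-D3(BJ)/def2-SVP in the gas phase. Both choices at once, low modes and concentration scale, leave the step with a barrier of 29.8 kcal/mol at ωB97M-V/def2-TZVP//B3LYP-D3(BJ)/def2-SVP in the gas phase, in free energy (low modes after Grimme, 1 M), above the separated molecules. As a shift, the barrier, counted from the separated molecules, rises by 10.9 kcal/mol when free energy (low modes after Grimme, 1 M) takes the place of electronic energy at B3LYP-D3(BJ)/def2-SVP in the gas phase.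

The path closes with a -24.9 kcal/mol reaction energy at B3LYP-D3(BJ)/def2-SVP in the gas phase, in electronic energy, between the minima at the two ends of the path. The step shows a -28.3 kcal/mol reaction energy at ωB97M-V/def2-TZVP//B3LYP-D3(BJ)/def2-SVP in the gas phase, in electronic energy, between the minima at the two ends of the path.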